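`COC[C:5]1=[CH:2][CH2:7][N:4]=[N:3][C@H:8]1c1ccccc1`

Start with what you can read off the drawing. C8 carries a phenyl group, C5 next to it carries a methoxymethyl group, and C7 is a bare methylene bonded to N4. Here is the step: `COC[C:5]1=[CH:2][CH2:7][N:4]=[N:3][C@H:8]1c1ccccc1>>COC/[C:5]([CH:2]=[CH2:7])=[CH:8]\c1ccccc1.[N:4]#[N:3]`. The step drawn here, read from left to right, is a retro-Diels-Alder loss of dinitrogen from a 3,6-dihydropyridazine to a diene. You are looking at a six-membered ring in the reactant. Inside that ring, N3 and N4 form a doubly bonded pair, with N3 on C8 and N4 on C7. C7-N4 and C8-N3 break, and the nitrogen pair leaves as dinitrogen. On the carbon side, C7-C2 and C5-C8 each rise to a double bond, and C2-C5 drops to a single bond.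

So what would you expect from the structures alone? The forecaster reasoned that forming dinitrogen would give an enormous driving force, so the transition state should lie early. The phenyl group on C8 should spread out the electron deficiency or radical character developing there. C7 would have no such support. C8-N3 should therefore run ahead of C7-N4. The forecaster pictured one concerted event through a single transition state, so the path should run in one stage. The forecaster thought the nitrogen pair would already be partway to a triple bond, and that the phenyl group would lower the barrier further.

Now walk the path with me from the reactant end. What follows is electronic energy at B3LYP-D3(BJ)/def2-SVP in the gas phase wherever nothing else is named, with each barrier counted from the minimum at the reactant end of the path. Bond orders are Wiberg bond orders in the IAO basis. Where does the transition state lie? The transition state comes at 26% of the stretch of the path in which the bonds change. For C7-N4 and C8-N3, 24% into the stretch of the path in which the bonds change, the electronic energy at B3LYP-D3(BJ)/def2-SVP in the gas phase stands at 6.9 kcal/mol above the minimum at the reactant end of the path; C7-N4 is 1.70 Å long (bond order 0.70), C8-N3 is 1.88 Å long (0.56). How high is the climb? The calculation gives a 6.9 kcal/mol barrier in electronic energy above the minimum at the reactant end of the path at B3LYP-D3(BJ)/def2-SVP in the gas phase. Beside it stands an 11.2 kcal/mol barrier in electronic energy above the minimum at the reactant end of the path at ωB97M-V/def2-TZVP//B3LYP-D3(BJ)/def2-SVP in the gas phase. On the height, the blind forecast of 27.0 kcal/mol for the barrier in electronic energy above the minimum at the reactant end of the path at B3LYP-D3(BJ)/def2-SVP in the gas phase lies 20.1 kcal/mol over the calculated value. The blind forecast that the transition state would be early holds: judged by how far the bond changes have come, the transition state is early. As for the profile, the forecast that the path would run in one stage holds: the path has a single stage.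

Do the two breaking bonds change together or one after the other? The forecast that C8-N3 would change before C7-N4 along the path has the numbers leaning for it: they put C8-N3 ahead, though not by enough on every measure for a firm call. C8-N3 is half changed at 31% of the stretch of the path in which the bonds change, and C7-N4 is half changed at 39% of that stretch.

Look at C7-N4 and C8-N3 once more: 73% into the stretch of the path in which the bonds change, the electronic energy at B3LYP-D3(BJ)/def2-SVP in the gas phase stands at 15.4 kcal/mol below the minimum at the reactant end of the path; C7-N4 is 2.26 Å long (bond order 0.12), C8-N3 is 2.31 Å long (0.10). The point at 73% of that stretch is not the path's end: its energy stands 19.8 kcal/mol above the minimum at the product end of the path. The step has a reaction energy in electronic energy between the minima at the two ends of the path at B3LYP-D3(BJ)/def2-SVP in the gas phase that comes to -35.2 kcal/mol.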